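`COC(=O)[N:3]=[N+:9]=[N-:2].COC(OC)/[CH:4]=[CH:5]/C`

The forecaster thought first of the ester group on N3 in the reaction `COC(=O)[N:3]=[N+:9]=[N-:2].COC(OC)/[CH:4]=[CH:5]/C>>COC(=O)[N:3]1[N:9]=[N:2][C@H:5](C)[C@H:4]1C(OC)OC`. As drawn, from left to right, this step is a 1,3-dipolar cycloaddition of an azide to an alkene. Partner A is `COC(=O)[N:3]=[N+:9]=[N-:2]`, which bears N2, N3 and N9, and partner B is `C/[CH:5]=[CH:4]/C(OC)OC`, which bears C4 and C5. In partner A, N3 carries the ester group, N9 is the central nitrogen and N2 is the terminal one. In partner B, C4 carries an acetal carbon with two methoxy groups, C5 carries a methyl group, and each of the two alkene carbons keeps one hydrogen. As drawn, these two substituents stand trans across the double bond. The new bonds are N3-C4 and N2-C5, and both form in the same step. N3-N9 drops to a single bond, C4-C5 drops to a single bond, and N9 gains no new neighbour. The drawn product holds a five-membered ring of N3, N9, N2, C5 and C4.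

The forecaster reasoned that the ester group would draw electron density out of the azide. The forecaster pictured the filled pi orbital of the alkene feeding the empty orbital of the azide. The forecaster thought neither group on the alkene a strong donor, so the alkene should be only modestly nucleophilic. The forecaster inferred the height of the barrier from that modest nucleophilicity and from a strongly exothermic ring closure. The methyl group on C5 should push electron density toward C4, and C4 should then be the more nucleophilic carbon. The forecaster mistakenly reasoned that N3 would carry the largest empty-orbital coefficient because it bears the ester group, whereas in an azide the terminal nitrogen is the electrophilic end, with the larger coefficient. On that mistaken premise, the terminal nitrogen N2 was thought to be the less electrophilic partner. The forecaster concluded that N3-C4 would be the shorter forming bond at the transition state and that N2-C5 would be the longer. The forecaster judged that the strongly exothermic ring closure would place the transition state on the early side.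

The calculation starts from the shape of the path. The path runs in one stage. The next matter is the energy of its saddle point, and the level is ωB97M-V/def2-TZVP//B3LYP-D3(BJ)/def2-SVP in the gas phase, the energies are given in electronic energy and a barrier is counted from the separated molecules, unless something else is named. How high is the climb? On the geometries optimised at B3LYP-D3(BJ)/def2-SVP, the saddle point's and those of the minima on both sides, the barrier in electronic energy above the separated molecules in the gas phase comes to 12.4 kcal/mol at B3LYP-D3(BJ)/def2-SVP, 19.9 kcal/mol at B3LYP/6-31G(d), 22.8 kcal/mol at M06-2X/def2-TZVP, 17.2 kcal/mol at PBE0-D3(BJ)/def2-TZVP and 20.0 kcal/mol at ωB97M-V/def2-TZVP. The blind forecast of 21.0 kcal/mol for the barrier in electronic energy above the separated molecules at ωB97M-V/def2-TZVP//B3LYP-D3(BJ)/def2-SVP in the gas phase lies 1.0 kcal/mol over the calculated value and counts as a hit. For the step as a whole, the calculation has a -34.7 kcal/mol reaction energy between the separate, relaxed molecules of the two sides, in electronic energy at ωB97M-V/def2-TZVP//B3LYP-D3(BJ)/def2-SVP in the gas phase.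

Attention then turns from the energy to the geometry of the ring of five reacting atoms. How long are the two new bonds at the saddle point? The optimised structure has an N3-C4 distance of 2.19 Å at the transition state. The forecast of 2.15 Å for N3-C4 is 0.04 Å shorter than the calculated value and counts as a hit. The second new bond stands at an N2-C5 distance of 2.11 Å. The forecast of 2.35 Å for N2-C5 is 0.24 Å longer than the calculated value. Set side by side, N3-C4 at the transition state, 2.19 Å, is longer than N2-C5, 2.11 Å. The forecast that N3-C4 would be the shorter forming bond does not hold. The closed ring has an N3-C4 distance of 1.47 Å at the product end of the path and an N2-C5 distance of 1.49 Å.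

Distances alone leave open how the electrons have moved, and two further measures speak to that. For these, by bond order is meant the Wiberg bond order in the IAO basis, by charge the IAO charge, at B3LYP-D3(BJ)/def2-SVP. The new bonds at the saddle point carry an N3-C4 bond order of 0.29 at the transition state and an N2-C5 bond order of 0.37. Within the azide unit stand an N3-N9 bond order of 1.33 and an N9-N2 bond order of 2.15. The alkene unit holds a C4-C5 bond order of 1.51. How much charge has passed between the partners? Partner A has taken up 0.12 e of charge at the transition state, and partner B has given up 0.12 e of charge at the transition state. How far along the path does the saddle point lie? N3-C4 stands at 31% of its change in bond order at the transition state, and N2-C5 stands at 38% of its change in bond order. The two forming bonds have made 34% of their change in bond order on average. The blind forecast that the transition state would be early holds: the saddle point is early.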